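`O[C:7](=[CH2:8])/[CH:9]=[CH:4]/O`

One bond has to be made here: C4-C8 forms, joining the methylene end C8 to the hydroxyl-bearing carbon C4. No bond breaks outright. C7-C8 drops to a single bond, C4-C9 drops to a single bond, and C7-C9 rises to a double bond. The open chain `O[C:7](=[CH2:8])/[CH:9]=[CH:4]/O` thereby becomes `O[C:7]1=[CH:9][C@H:4](O)[CH2:8]1`, a four-membered carbocycle that carries one hydroxyl group on the ring double bond and the other on the new saturated carbon. At the saddle point the reacting atoms C4, C9, C7 and C8 form a ring of four atoms.

As a bench chemist reading such a result, I want to know two things. How high is the climb to that saddle point? And how much does the number move when the same structures are handed to another level?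

A word on conventions comes before any energy: the level is B3LYP-D3(BJ)/def2-SVP in the gas phase and the energies are given in electronic energy, unless something else is named; a barrier is counted from the minimum at the reactant end of the path.

With the geometry's own level, the ring closure has a barrier of 35.1 kcal/mol in electronic energy above the minimum at the reactant end of the path at B3LYP-D3(BJ)/def2-SVP in the gas phase. Next comes the same method stripped of its correction term, where the calculation finds a barrier of 35.5 kcal/mol in electronic energy above the minimum at the reactant end of the path at B3LYP/def2-SVP//B3LYP-D3(BJ)/def2-SVP in the gas phase. The third entry for this step is a barrier of 36.5 kcal/mol in electronic energy above the minimum at the reactant end of the path at M06-2X/def2-TZVP//B3LYP-D3(BJ)/def2-SVP in the gas phase. The fourth entry is a barrier of 35.3 kcal/mol in electronic energy above the minimum at the reactant end of the path at ωB97M-V/def2-TZVP//B3LYP-D3(BJ)/def2-SVP in the gas phase.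

What does the closed ring cost against the open chain? The geometry's own level yields a reaction energy of 12.0 kcal/mol in electronic energy between the minima at the two ends of the path at B3LYP-D3(BJ)/def2-SVP in the gas phase. Single points on the two minima then supply a reaction energy of 12.0 kcal/mol in electronic energy between the minima at the two ends of the path at B3LYP/def2-SVP//B3LYP-D3(BJ)/def2-SVP in the gas phase. After that we have a reaction energy of 9.6 kcal/mol in electronic energy between the minima at the two ends of the path at M06-2X/def2-TZVP//B3LYP-D3(BJ)/def2-SVP in the gas phase. The remaining value is a reaction energy of 8.4 kcal/mol in electronic energy between the minima at the two ends of the path at ωB97M-V/def2-TZVP//B3LYP-D3(BJ)/def2-SVP in the gas phase.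

Now the shifts of the barrier, in the same order of levels. Going from B3LYP-D3(BJ)/def2-SVP to B3LYP/def2-SVP//B3LYP-D3(BJ)/def2-SVP, in electronic energy in the gas phase, moves the barrier, counted from the minimum at the reactant end of the path, by 0.4 kcal/mol, which counts as about the same. Going from B3LYP-D3(BJ)/def2-SVP to M06-2X/def2-TZVP//B3LYP-D3(BJ)/def2-SVP, in electronic energy in the gas phase, raises the barrier, counted from the minimum at the reactant end of the path, by 1.5 kcal/mol. Going from B3LYP-D3(BJ)/def2-SVP to ωB97M-V/def2-TZVP//B3LYP-D3(BJ)/def2-SVP, in electronic energy in the gas phase, moves the barrier, counted from the minimum at the reactant end of the path, by 0.2 kcal/mol, which counts as about the same.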